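`C[CH:2]=[N+:7]=[N-:1].C/[CH:5]=[CH:8]/C=O`

Student: How do I follow this ring closure from start to finish, and where along the way does the energy peak?

Start with the bonds. Two new bonds have to be made: C2-C8 forms and N1-C5 forms. Nothing is broken outright. The partners are `C[CH:2]=[N+:7]=[N-:1]`, in which C2, N7 and N1 stand in a row, and `C/[CH:5]=[CH:8]/C=O`, in which C5 carries a methyl group and C8 carries the aldehyde group. The product is `C[C@H:2]1[N:7]=[N:1][C@H:5](C)[C@H:8]1C=O`. Read the drawings side by side. C2-N7 drops to a single bond, and C8-C5 drops to a single bond as well. In the product N7 and N1 are joined by a double bond, and the formal charges of the starting material are gone. C2 ends up next to C8 and N1 next to C5, so a five-membered ring closes. At the saddle point the reacting atoms likewise form a ring of five atoms, with the aldehyde partner s-trans.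

That leaves the open questions. How high is the top of the path? Where along the stretch of bond change does it lie? How long are the two new bonds near the top, and how long at the end?

Two conventions are needed to read what comes next. For the energies, barriers are counted from the complex of the two partners; unless something else is named they are given in electronic energy, in the gas phase, at B3LYP-D3(BJ)/def2-SVP. For the bonds, by bond order is meant the Wiberg bond order in the IAO basis, by charge the IAO charge.

Now the height. The path's own top is a barrier in electronic energy above the complex of the two partners at B3LYP-D3(BJ)/def2-SVP in the gas phase that comes to 14.8 kcal/mol. On the same geometries, the second level gives a barrier in electronic energy above the complex of the two partners at ωB97M-V/def2-TZVP//B3LYP-D3(BJ)/def2-SVP in the gas phase that comes to 16.3 kcal/mol.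

Next, the place of that top. In the calculation, the transition state comes at 44% of the stretch of the path in which the bonds change. Measured on the bonds themselves, judged by how far the bond changes have come, the transition state is early. As for the form of the whole profile, the path runs in one stage.

Now walk the path and keep your eye on the two gaps that are closing, the one between C2 and C8 and the one between N1 and C5. Look at a point just past the top: at 51% of the stretch of the path in which the bonds change the electronic energy at B3LYP-D3(BJ)/def2-SVP in the gas phase is 14.2 kcal/mol above the complex of the two partners, with C2-C8 at 2.22 Å (bond order 0.40), N1-C5 at 2.06 Å (0.46).

How far along does each new bond reach its midpoint? For the carbon-carbon contact, C2-C8 is half changed at 57% of the stretch of the path in which the bonds change. For the nitrogen-carbon contact, N1-C5 is half changed at 53% of that stretch.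

What remains is the product end. Look again at the same two distances and their bond orders, and at where the energy stands against the starting complex: at 100% of the stretch of the path in which the bonds change the electronic energy at B3LYP-D3(BJ)/def2-SVP in the gas phase is 17.8 kcal/mol below the complex of the two partners, with C2-C8 at 1.65 Å (bond order 0.90), N1-C5 at 1.56 Å (0.92).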